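A: The step as drawn: `C[SiH:3](C)[CH2:6][C:1](c1cccc([N+](=O)[O-])c1)=[O:4]>>C[SiH:3](C)[O:4][C:1](c1cccc([N+](=O)[O-])c1)=[CH2:6]`. Si3 carries two methyl groups and one hydrogen, and it is bonded to the methylene carbon C6. C6 is attached to the carbonyl carbon C1, and C1 bears an aryl ring with a nitro group in the meta position.

B: Which bonds have to change?

A: Si3-C6 breaks and Si3-O4 forms. C1-O4 drops to a single bond. C6-C1 rises to a double bond. As drawn, from left to right, this step is a 1,3-shift of a silyl group from carbon to oxygen.

B: What did the forecaster make of that from the structures alone?

A: The forecaster pictured silicon bridging C6 and O4. It argued that silicon would tolerate this bridging far better than carbon. The forecaster thought the two methyl groups and the hydrogen would leave silicon open to the incoming oxygen. It judged that the nitro group would make O4 a weaker nucleophile. It reasoned that the same group would also stabilize partial negative charge on the enolate-like fragment. It concluded that these effects would offset. The forecaster expected an accessible barrier.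

B: And the overall energy?

A: The forecaster reasoned that a much stronger silicon-oxygen bond would replace the silicon-carbon bond. It thought this gain would outweigh the cost of trading the carbonyl double bond for a carbon-carbon double bond. It expected a clearly downhill step.

B: How high is the climb?

A: First the convention: barriers are counted from the reactant at its lowest located minimum; unless something else is named they are given in electronic energy, in the gas phase, at ωB97M-V/def2-TZVP//B3LYP-D3(BJ)/def2-SVP. The calculation gives a barrier of 30.9 kcal/mol in electronic energy above the reactant at its lowest located minimum at ωB97M-V/def2-TZVP//B3LYP-D3(BJ)/def2-SVP in the gas phase. On the height of the climb, the blind forecast of 32.0 kcal/mol for the barrier in electronic energy above the reactant at its lowest located minimum at ωB97M-V/def2-TZVP//B3LYP-D3(BJ)/def2-SVP in the gas phase lies 1.1 kcal/mol over the calculated value and counts as a hit.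

B: And counted from the end of the path itself?

A: That count yields a barrier of 30.6 kcal/mol in electronic energy above the minimum at the reactant end of the path at ωB97M-V/def2-TZVP//B3LYP-D3(BJ)/def2-SVP in the gas phase.

B: What do other levels make of the same structures?

A: Keeping the structures of the saddle point and of the minima on both sides as B3LYP-D3(BJ)/def2-SVP gave them, the barrier in electronic energy above the reactant at its lowest located minimum in the gas phase is 34.9 kcal/mol at B3LYP-D3(BJ)/def2-SVP, 32.9 kcal/mol at B3LYP-D3(BJ)/def2-TZVP, 37.3 kcal/mol at ωB97X-D/6-311+G(d,p), 34.3 kcal/mol at ωB97X-D/def2-TZVP and 30.9 kcal/mol at ωB97M-V/def2-TZVP.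

B: Now each shift, one pair at a time.

A: In electronic energy in the gas phase, the change from B3LYP-D3(BJ)/def2-SVP to B3LYP-D3(BJ)/def2-TZVP//B3LYP-D3(BJ)/def2-SVP lowers the barrier, counted from the reactant at its lowest located minimum, by 2.0 kcal/mol.

B: The next pair?

A: In electronic energy in the gas phase, the change from B3LYP-D3(BJ)/def2-SVP to ωB97X-D/6-311+G(d,p)//B3LYP-D3(BJ)/def2-SVP raises the barrier, counted from the reactant at its lowest located minimum, by 2.4 kcal/mol.

B: And the remaining one?

A: In electronic energy in the gas phase, the change from B3LYP-D3(BJ)/def2-SVP to ωB97X-D/def2-TZVP//B3LYP-D3(BJ)/def2-SVP moves the barrier, counted from the reactant at its lowest located minimum, by 0.6 kcal/mol, which counts as about the same.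

B: Where does the step lead?

A: The path ends with a reaction energy in electronic energy between the minima at the two ends of the path at ωB97M-V/def2-TZVP//B3LYP-D3(BJ)/def2-SVP in the gas phase that comes to -7.9 kcal/mol. The calculation also has a reaction energy in electronic energy between the separate, relaxed molecules of the two sides at ωB97M-V/def2-TZVP//B3LYP-D3(BJ)/def2-SVP in the gas phase that comes to -8.5 kcal/mol. The blind forecast of -22.0 kcal/mol for the reaction energy in electronic energy between the separate, relaxed molecules of the two sides at ωB97M-V/def2-TZVP//B3LYP-D3(BJ)/def2-SVP in the gas phase lies 13.5 kcal/mol under the calculated value.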